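`N#C[c:6]1[cH:2][cH:1]o[cH:3]1.CC1(C)CC(C)(C)[C:7]1=[S:4]`

The bonds we have to make are C1-C7 and C3-S4, in `N#C[c:6]1[cH:2][cH:1]o[cH:3]1.CC1(C)CC(C)(C)[C:7]1=[S:4]>>CC1(C)CC(C)(C)[C:7]12[C@H:1]1O[C@H:3]([C:6](C#N)=[CH:2]1)[S:4]2`. Let us read the two ends of the board slowly. C1 and C3 are the two ring carbons next to the oxygen of `N#C[c:6]1[cH:2][cH:1]o[cH:3]1`, and the cyano group stands on C6. C7 and S4 are the thiocarbonyl pair of `CC1(C)CC(C)(C)[C:7]1=[S:4]`. In the drawn product, C7 is joined to C1 and S4 to C3, so the thiocarbonyl pair bridges those two ring carbons. Three drawn bonds change in the other direction: C7-S4 drops to a single bond. C1-C2 drops to a single bond. C6-C3 drops to a single bond. One bond goes the opposite way: C2-C6 rises to a double bond.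

The step drawn here, read from left to right, is a hetero-Diels-Alder reaction of a diene with a thiocarbonyl compound.

How high is the saddle point between these two ends? In which kind of energy do we state its height, and from which zero do we count it? Before we write any energy on the board, we agree on terms: unless something else is named, barriers are counted from the separated molecules and given in electronic energy, in the gas phase, at ωB97M-V/def2-TZVP//B3LYP-D3(BJ)/def2-SVP. On those terms the saddle point carries a 19.4 kcal/mol barrier above the separated molecules, in electronic energy at ωB97M-V/def2-TZVP//B3LYP-D3(BJ)/def2-SVP in the gas phase.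

Now we walk through the kinds of energy, one at a time, starting from that bare electronic value. Zero-point energy is the vibrational energy that a molecule keeps even in its vibrational ground state. With that term included, the calculation arrives at a 20.7 kcal/mol barrier above the separated molecules, in electronic energy with zero-point energy at ωB97M-V/def2-TZVP//B3LYP-D3(BJ)/def2-SVP in the gas phase. Enthalpy is the next entry on the board, and here we write a 19.9 kcal/mol barrier above the separated molecules, in enthalpy at ωB97M-V/def2-TZVP//B3LYP-D3(BJ)/def2-SVP in the gas phase. Then we turn to free energy, and the saddle point carries a 34.8 kcal/mol barrier above the separated molecules, in free energy (harmonic, 1 atm) at ωB97M-V/def2-TZVP//B3LYP-D3(BJ)/def2-SVP in the gas phase. Seen as a shift, going from electronic energy to free energy (harmonic, 1 atm) at B3LYP-D3(BJ)/def2-SVP in the gas phase raises the barrier, counted from the separated molecules, by 15.4 kcal/mol. The low modes get their own treatment next, which brings a 35.1 kcal/mol barrier above the separated molecules, in free energy (low modes after Grimme, 1 atm) at ωB97M-V/def2-TZVP//B3LYP-D3(BJ)/def2-SVP in the gas phase. What does the standard state do? The harmonic treatment now shows a 32.9 kcal/mol barrier above the separated molecules, in free energy (harmonic, 1 M) at ωB97M-V/def2-TZVP//B3LYP-D3(BJ)/def2-SVP in the gas phase. The low-mode treatment shows a 33.3 kcal/mol barrier above the separated molecules, in free energy (low modes after Grimme, 1 M) at ωB97M-V/def2-TZVP//B3LYP-D3(BJ)/def2-SVP in the gas phase.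

So far every entry starts from the separated molecules. The two partners also form a complex, the minimum at the reactant end of the path, and that gives us a second zero. From that minimum the saddle point carries a 24.2 kcal/mol barrier above the complex of the two partners, in electronic energy at ωB97M-V/def2-TZVP//B3LYP-D3(BJ)/def2-SVP in the gas phase. In free energy with the low-mode treatment, the same zero brings a 27.2 kcal/mol barrier above the complex of the two partners, in free energy (low modes after Grimme, 1 atm) at ωB97M-V/def2-TZVP//B3LYP-D3(BJ)/def2-SVP in the gas phase. How far apart do the two zeros lie? Counted from the complex of the two partners the barrier in electronic energy at B3LYP-D3(BJ)/def2-SVP in the gas phase is 6.8 kcal/mol higher than counted from the separated molecules. Keep basis-set superposition in mind: with a double-zeta basis, partners that sit close use each other's basis functions, so the complex and the saddle point both come out a few kcal/mol too low relative to the separated molecules.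

Where does the step lead? The step has a reaction energy that comes to -2.2 kcal/mol between the minima at the two ends of the path, in electronic energy at ωB97M-V/def2-TZVP//B3LYP-D3(BJ)/def2-SVP in the gas phase. It also has a reaction energy that comes to 3.3 kcal/mol between the minima at the two ends of the path, in electronic energy at B3LYP-D3(BJ)/def2-SVP in the gas phase.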